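Start with the reaction as drawn, where each partner brings one bromine: `Br[c:9]1[cH:7][cH:3]o[cH:1]1.O=C1C=CC(=O)[CH:8]=[C:6]1Br>>O=C1C=CC(=O)[C@H:8]2[C@H:1]3O[C@H:3]([CH:7]=[C:9]3Br)[C@@:6]12Br`. In the five-membered ring of `Br[c:9]1[cH:7][cH:3]o[cH:1]1`, the oxygen joins C1 and C3, and the bromine sits on C9, right next to C1. C3 has C7 as its neighbour, and C7 carries only hydrogen. In the six-membered ring of `O=C1C=CC(=O)[C:6](Br)=[CH:8]1`, the bromine sits on C6, its neighbour C8 carries hydrogen, and each of these two carbons has a carbonyl group next to it.

The new bonds are C3-C6 and C1-C8, so the bromine-bearing carbon C6 is tied to C3, and C8 is tied to C1, the carbon next to the other bromine. C7-C9 rises to a double bond, and C6-C8 drops to a single bond. The step drawn here, read from left to right, is a Diels-Alder reaction. The transition state is exo, and its reacting atoms form a ring of six.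

How high is the pass between the two sides? And what does one number for it mean, when the same saddle point can be counted in several kinds of energy and from more than one starting point?

The setting, unless another is named: electronic energy, ωB97M-V/def2-TZVP//B3LYP-D3(BJ)/def2-SVP, the gas phase, with a barrier measured from the separated molecules. The calculation finds a barrier of 16.4 kcal/mol in electronic energy above the separated molecules at ωB97M-V/def2-TZVP//B3LYP-D3(BJ)/def2-SVP in the gas phase.

Zero-point energy is the vibrational energy that a molecule keeps even in its lowest state. Counting it in brings a barrier of 17.4 kcal/mol in electronic energy with zero-point energy above the separated molecules at ωB97M-V/def2-TZVP//B3LYP-D3(BJ)/def2-SVP in the gas phase. Enthalpy gives a barrier of 17.0 kcal/mol in enthalpy above the separated molecules at ωB97M-V/def2-TZVP//B3LYP-D3(BJ)/def2-SVP in the gas phase. The free-energy count comes to a barrier of 31.1 kcal/mol in free energy (harmonic, 1 atm) above the separated molecules at ωB97M-V/def2-TZVP//B3LYP-D3(BJ)/def2-SVP in the gas phase. Treating the low modes separately brings a barrier of 31.9 kcal/mol in free energy (low modes after Grimme, 1 atm) above the separated molecules at ωB97M-V/def2-TZVP//B3LYP-D3(BJ)/def2-SVP in the gas phase. A change of standard state gives a barrier of 29.2 kcal/mol in free energy (harmonic, 1 M) above the separated molecules at ωB97M-V/def2-TZVP//B3LYP-D3(BJ)/def2-SVP in the gas phase. With both changes in place, the figure is a barrier of 30.0 kcal/mol in free energy (low modes after Grimme, 1 M) above the separated molecules at ωB97M-V/def2-TZVP//B3LYP-D3(BJ)/def2-SVP in the gas phase.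

Now the starting point of the count. The saddle point also has a barrier of 23.8 kcal/mol in electronic energy above the complex of the two partners at ωB97M-V/def2-TZVP//B3LYP-D3(BJ)/def2-SVP in the gas phase. The same zero carries a barrier of 25.5 kcal/mol in free energy (low modes after Grimme, 1 atm) above the complex of the two partners at ωB97M-V/def2-TZVP//B3LYP-D3(BJ)/def2-SVP in the gas phase. Counted from the complex of the two partners the barrier in electronic energy at B3LYP-D3(BJ)/def2-SVP in the gas phase is 9.9 kcal/mol higher than counted from the separated molecules. One caution: in a basis of this size each partner borrows the other's basis functions once the two are close, which lowers the complex and the transition state by a few kcal/mol against the separated molecules (basis-set superposition).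

Where does the step lead? The path shows a 0.8 kcal/mol reaction energy in electronic energy between the minima at the two ends of the path at B3LYP-D3(BJ)/def2-SVP in the gas phase. The step ends with a -6.6 kcal/mol reaction energy in electronic energy between the minima at the two ends of the path at ωB97M-V/def2-TZVP//B3LYP-D3(BJ)/def2-SVP in the gas phase.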